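I look at the drawing first: `C/[C:1](c1cccc([N+](=O)[O-])c1)=[S+:3]\[O-:6].FC(F)(F)[C:2]#[CH:8]>>C[C@:1]1(c2cccc([N+](=O)[O-])c2)[S:3][O:6][CH:8]=[C:2]1C(F)(F)F`. C1 carries a methyl group and a nitro-substituted aryl ring. S3 sits on C1, with a plus charge as drawn. O6 sits on S3, with a minus charge. C2 carries the trifluoromethyl group. C8 carries one hydrogen.

As drawn, from left to right, this step is a 1,3-dipolar cycloaddition of a sulfine (a thiocarbonyl oxide) to an alkyne.

Two bonds form: C1-C2 and O6-C8. C1-S3 drops to a single bond. C2-C8 drops to a double bond. The new ring holds five atoms: C1, C2, C8, O6 and S3.

How high should the climb be? The forecaster pictured the sulfine as a soft dipole with its electron density on the oxygen. It reasoned that the trifluoromethyl group left the alkyne poor in electrons. The forecaster expected donation from the dipole into the empty orbital of the alkyne. It thought the nitro group would slightly weaken that donation. It expected the groups around the forming C1-C2 bond to raise the barrier somewhat.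

And the energy of the whole step? The forecaster expected a clearly downhill step. It reasoned that the new bonds would outweigh what the two partners gave up. It expected the weak sulfur-oxygen single bond and the lost conjugation with the nitroaryl ring to temper the gain.

Now I commit to a convention. What follows is electronic energy at ωB97M-V/def2-TZVP on geometries from B3LYP-D3(BJ)/def2-SVP in the gas phase wherever nothing else is named, with each barrier counted from the separated molecules.

The calculation gives a barrier in electronic energy above the separated molecules at ωB97M-V/def2-TZVP//B3LYP-D3(BJ)/def2-SVP in the gas phase that comes to 17.3 kcal/mol. The blind forecast of 19.0 kcal/mol for the barrier in electronic energy above the separated molecules at ωB97M-V/def2-TZVP//B3LYP-D3(BJ)/def2-SVP in the gas phase lies 1.7 kcal/mol over the calculated value and counts as a hit.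

I go up the ladder of energies one rung at a time. The next rung is a barrier in electronic energy with zero-point energy above the separated molecules at ωB97M-V/def2-TZVP//B3LYP-D3(BJ)/def2-SVP in the gas phase that comes to 18.4 kcal/mol.

The enthalpy of activation is the heat content of the saddle point minus that of the starting molecules, with vibrational energy included.

Here I write down a barrier in enthalpy above the separated molecules at ωB97M-V/def2-TZVP//B3LYP-D3(BJ)/def2-SVP in the gas phase that comes to 17.8 kcal/mol. For free energy I have a barrier in free energy (harmonic, 1 atm) above the separated molecules at ωB97M-V/def2-TZVP//B3LYP-D3(BJ)/def2-SVP in the gas phase that comes to 31.5 kcal/mol. The treatment of the low modes brings a barrier in free energy (low modes after Grimme, 1 atm) above the separated molecules at ωB97M-V/def2-TZVP//B3LYP-D3(BJ)/def2-SVP in the gas phase that comes to 32.4 kcal/mol. The other standard state brings a barrier in free energy (harmonic, 1 M) above the separated molecules at ωB97M-V/def2-TZVP//B3LYP-D3(BJ)/def2-SVP in the gas phase that comes to 29.6 kcal/mol. With both choices made I hold a barrier in free energy (low modes after Grimme, 1 M) above the separated molecules at ωB97M-V/def2-TZVP//B3LYP-D3(BJ)/def2-SVP in the gas phase that comes to 30.5 kcal/mol.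

From where do I count? The two partners can also sit together in a complex. I move the zero there and find a barrier in electronic energy above the complex of the two partners at ωB97M-V/def2-TZVP//B3LYP-D3(BJ)/def2-SVP in the gas phase that comes to 23.9 kcal/mol. In free energy the same zero carries a barrier in free energy (harmonic, 1 M) above the complex of the two partners at ωB97M-V/def2-TZVP//B3LYP-D3(BJ)/def2-SVP in the gas phase that comes to 27.4 kcal/mol.

Now the gap between the two zeros. Counted from the complex of the two partners the barrier in electronic energy at B3LYP-D3(BJ)/def2-SVP in the gas phase is 9.8 kcal/mol higher than counted from the separated molecules. Keep basis-set superposition in mind: with a double-zeta basis, partners that sit close use each other's basis functions, so the complex and the saddle point both come out a few kcal/mol too low relative to the separated molecules.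

Where does the step lead? I note a -56.0 kcal/mol reaction energy in electronic energy between the minima at the two ends of the path at B3LYP-D3(BJ)/def2-SVP in the gas phase. I also note a -48.5 kcal/mol reaction energy in electronic energy between the minima at the two ends of the path at ωB97M-V/def2-TZVP//B3LYP-D3(BJ)/def2-SVP in the gas phase. I finish with a -55.2 kcal/mol reaction energy in electronic energy between the separate, relaxed molecules of the two sides at ωB97M-V/def2-TZVP//B3LYP-D3(BJ)/def2-SVP in the gas phase. The blind forecast of -38.0 kcal/mol for the reaction energy in electronic energy between the separate, relaxed molecules of the two sides at ωB97M-V/def2-TZVP//B3LYP-D3(BJ)/def2-SVP in the gas phase lies 17.2 kcal/mol over the calculated value.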